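In the step `C/[N+:4]([CH2-:9])=[CH:5]/C#N.NC(=O)[CH:3]=[CH2:8]>>C[N:4]1[CH2:9][C@@H:3](C(N)=O)[CH2:8][C@H:5]1C#N`, which bonds change between the labelled atoms, and what barrier does the calculation give for it? In the molecule on the left, C5 bears the cyano group and one hydrogen and is doubly bonded to N4. N4 bears a methyl group and carries the formal positive charge. C9, a methylene end with two hydrogens, is also bonded to N4 and carries the formal negative charge. The molecule on the right is acrylamide, and C3 and C8 are the two carbons of its double bond. C3 bears one hydrogen and the primary amide group, attached through its carbonyl carbon, and C8 is a methylene end with two hydrogens. The step drawn here, read from left to right, is a 1,3-dipolar cycloaddition of an azomethine ylide to an alkene.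

The two ends of the ylide, C5 and C9, are the carbons that bond to the alkene. C5-C8 forms, joining the carbon with the cyano group to the methylene end of the acrylamide. C9-C3 forms, joining the methylene end of the ylide to the carbon with the amide group. The C8-C3 double bond drops to a single bond. The product holds a saturated five-membered ring of N4, C9, C3, C8 and C5. In this ring N4 has three single bonds, one of them to its methyl group, and carries zero formal charge. C3 bears the amide group and one hydrogen, C5 bears the cyano group and one hydrogen, and both are stereocentres as drawn. C8 links these two carbons, and C9 links C3 to N4. The transition state of the step has the shape exo, with the amide carbonyl group s-trans to the reacting C8-C3 double bond.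

On geometries from B3LYP-D3(BJ)/def2-SVP throughout: electronic energies in the gas phase, with barriers from the complex of the two partners. Counted from the separated molecules this step's barrier at B3LYP/def2-SVP is 3.6 kcal/mol: the two first bind to a complex 3.3 kcal/mol below them, and it is from that complex that the climb to the saddle point starts; so the barriers here count from it. Keep basis-set superposition in mind: with a double-zeta basis, partners that sit close use each other's basis functions, so the complex and the saddle point both come out a few kcal/mol too low relative to the separated molecules. This step's barrier is 6.9 kcal/mol at B3LYP/def2-SVP and 4.5 kcal/mol at B3LYP-D3(BJ)/def2-SVP: it moves by -2.4 kcal/mol. The 308 steps of its class computed alike show -2.1 kcal/mol in the median for that change, eight of ten between -3.2 kcal/mol and -1.3 kcal/mol: this step lies inside that span. For a next step of this class computed alike: add the class's median to the barrier at B3LYP/def2-SVP and allow for 1.1 kcal/mol: in eight of ten or more of these steps the sum lay that near the barrier at B3LYP-D3(BJ)/def2-SVP. On this step itself 6.9 kcal/mol with the median added gives 4.8 kcal/mol, 0.3 kcal/mol from the 4.5 kcal/mol at B3LYP-D3(BJ)/def2-SVP: within that allowance; taken as it is, the barrier at B3LYP/def2-SVP misses that at B3LYP-D3(BJ)/def2-SVP by 2.4 kcal/mol; this step is itself among the 308 steps counted.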